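Start with what sits on the reacting carbons. The diene `Cl[C:6]1=[CH:9]C[CH:1]=[CH:7]1` is a five-membered ring with one methylene carbon between C9 and C1. C6 carries a chlorine, C7 only a hydrogen. The dienophile `O=C/[CH:5]=[CH:8]/Cl` has the aldehyde group on C5 and a chlorine on C8, on opposite sides of the double bond. In the product `O=C[C@@H:5]1[C@@H:8](Cl)[C@H:1]2[CH:7]=[C:6](Cl)[C@@H:9]1C2` two new bonds are drawn: C9-C5 forms and C1-C8 forms. C5-C8 drops to a single bond. C9-C6 drops to a single bond, and so does C7-C1. C6-C7 rises to a double bond and keeps the chlorine. At the saddle point the reacting atoms make a ring of six atoms, and the approach is exo with the enal s-cis.

How high is the climb, judged from the drawings alone? The forecaster reasoned that the conjugated aldehyde pulls electron density out of the dienophile's double bond. It thought that the chlorine on the diene leaves that partner neutral or a shade depleted. The chlorine on the dienophile was expected to take some reactivity away compared with the parent enal. The barrier should then lie only slightly above that of an ordinary activated addition to cyclopentadiene. For the reaction energy, the forecaster argued that two pi bonds are traded for two sigma bonds, which should release a good deal of energy. It expected the chlorines and the loss of the aldehyde's conjugation to trim that release somewhat.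

One convention comes ahead of any energy: what follows is electronic energy at ωB97M-V/def2-TZVP on geometries from B3LYP-D3(BJ)/def2-SVP in the gas phase wherever nothing else is named, with each barrier counted from the separated molecules. For this saddle point the calculation finds a barrier of 14.8 kcal/mol in electronic energy above the separated molecules at ωB97M-V/def2-TZVP//B3LYP-D3(BJ)/def2-SVP in the gas phase. On that height, the blind forecast of 16.0 kcal/mol for the barrier in electronic energy above the separated molecules at ωB97M-V/def2-TZVP//B3LYP-D3(BJ)/def2-SVP in the gas phase was 1.2 kcal/mol too high, which counts as a hit. The product side comes out with a reaction energy in electronic energy between the separate, relaxed molecules of the two sides at ωB97M-V/def2-TZVP//B3LYP-D3(BJ)/def2-SVP in the gas phase that comes to -31.0 kcal/mol. The blind forecast of -30.0 kcal/mol for the reaction energy in electronic energy between the separate, relaxed molecules of the two sides at ωB97M-V/def2-TZVP//B3LYP-D3(BJ)/def2-SVP in the gas phase was 1.0 kcal/mol too high, which counts as a hit.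

That same saddle point carries other numbers as the kind of energy changes. With vibrations at rest included, going from electronic energy to electronic energy with zero-point energy at B3LYP-D3(BJ)/def2-SVP in the gas phase raises the barrier, counted from the separated molecules, by 1.9 kcal/mol. The next kind is the enthalpy, where the result is a barrier of 15.9 kcal/mol in enthalpy above the separated molecules at ωB97M-V/def2-TZVP//B3LYP-D3(BJ)/def2-SVP in the gas phase. Then comes the free energy, and the computed value is a barrier of 30.1 kcal/mol in free energy (harmonic, 1 atm) above the separated molecules at ωB97M-V/def2-TZVP//B3LYP-D3(BJ)/def2-SVP in the gas phase. Treating the soft vibrations differently yields a barrier of 30.5 kcal/mol in free energy (low modes after Grimme, 1 atm) above the separated molecules at ωB97M-V/def2-TZVP//B3LYP-D3(BJ)/def2-SVP in the gas phase. The standard state of a free energy for dissolved species is a fixed concentration of one mole per litre for every species, in place of a fixed gas pressure. With that reference state the harmonic result is a barrier of 28.2 kcal/mol in free energy (harmonic, 1 M) above the separated molecules at ωB97M-V/def2-TZVP//B3LYP-D3(BJ)/def2-SVP in the gas phase.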